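Trust the drawing and nothing else for now. In the azimine `C/[N:7]=[N+:8](\C)[N-:3]c1ccccc1` three nitrogens stand in a chain: N7 at one end carries a methyl group, N8 in the middle carries a second methyl group and the formal positive charge, and N3 at the other end carries a phenyl ring and the formal negative charge. Its partner `[CH:4]#[C:9]C` is a terminal alkyne: C9 carries a methyl group, and C4 carries a hydrogen.

The step as drawn is `C/[N:7]=[N+:8](\C)[N-:3]c1ccccc1.C[C:9]#[CH:4]>>C[N:7]1[N:8](C)[N:3](c2ccccc2)[C:9](C)=[CH:4]1`. The step drawn here, read from left to right, is a 1,3-dipolar cycloaddition of an azimine to an alkyne.

Two bonds form, N7-C4 and N3-C9, and each joins an end of the nitrogen chain to one alkyne carbon. The methyl-bearing N7 meets the carbon with the hydrogen, C4; the phenyl-bearing N3 meets the carbon with the methyl group, C9. N7-N8 is drawn double in the azimine and single in the ring; C4-C9 is drawn triple in the alkyne and double in the ring. The formal charges of the azimine are gone from the drawn product, a ring of five atoms.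

The drawing stops there: it carries no energies and no distances, and a sceptic asks for both. A word on terms comes now: unless something else is named, an energy here is an electronic energy at B3LYP-D3(BJ)/def2-SVP in the gas phase, and a barrier is counted from the complex of the two partners. Likewise, bond orders are Wiberg bond orders in the IAO basis.

Where on the path does the transition state lie? The transition state lies at 45% of the stretch of the path in which the bonds change, and judged by how far the bond changes have come, the transition state is early.

How high is the saddle point, then? The calculation gives a 21.3 kcal/mol barrier in electronic energy above the complex of the two partners at B3LYP-D3(BJ)/def2-SVP in the gas phase, and beside it stands a 24.0 kcal/mol barrier in electronic energy above the complex of the two partners at ωB97M-V/def2-TZVP//B3LYP-D3(BJ)/def2-SVP in the gas phase. The path runs in one stage.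

What do the two new bonds measure at a point close to the top: how long is N7-C4, how long is N3-C9? 49% into the stretch of the path in which the bonds change, the electronic energy at B3LYP-D3(BJ)/def2-SVP in the gas phase stands at 21.2 kcal/mol above the complex of the two partners; N7-C4 is 1.97 Å long (bond order 0.46), N3-C9 is 2.20 Å long (0.35).

And do N7-C4 and N3-C9 deserve the name of bonds toward the close of the stretch? 99% into that stretch the energy stands at -22.7 kcal/mol; N7-C4 is 1.46 Å long (bond order 1.05), N3-C9 is 1.64 Å long (0.91). At 99% of that stretch the path is not yet at its end: the energy there lies 23.7 kcal/mol above the minimum at the product end of the path. The calculation finds a reaction energy in electronic energy between the minima at the two ends of the path at B3LYP-D3(BJ)/def2-SVP in the gas phase that comes to -46.4 kcal/mol.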